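What could the forecaster see, and what not? It had the two drawn structures, the list of bonds that change, the method and the question; no computed number reached it. The reactant is `C/[CH:6]=[N+:3](\[O-:9])[CH2:5]C`, in which N3 carries a formal positive charge, O9 a formal negative one, and the methylene carbon C5 of the ethyl group is bonded to N3. The product is `C[CH:6]([N:3]=[O:9])[CH2:5]C`. Reading one against the other, C5-N3 breaks and C6-C5 forms: the ethyl group moves from nitrogen to the neighbouring carbon. As drawn, C6-N3 drops to a single bond and N3-O9 rises to a double bond.

The forecaster pictured the migrating carbon passing through a bridge over N3 and C6, partly bonded to both. It reasoned that such a shift would be difficult, since the migrating carbon has neither a lone pair nor a pi system to support bonding to three centres. The forecaster thought that the methyl group on C6 and the anionic oxygen would steady the starting nitrone and would do nothing comparable for the bridge. A very high barrier was therefore expected. For the geometry, the forecaster expected both changing bonds to be stretched to similar lengths, with the forming carbon-carbon contact expected to be the slightly longer one. The forecaster judged that the balance of energy between the two ends would push the saddle point toward neither side, and it concluded that breaking and forming would be comparably advanced.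

What has to be known before anything else? Whether the located structure is a proper saddle point for this motion. The optimised structure has a single imaginary frequency of 531i cm-1, and within that mode C6-C5 makes up 45% of the stretching of the two forming and breaking bonds in the imaginary mode, while C5-N3 makes up 55% of the stretching of the two forming and breaking bonds in the imaginary mode. Three of the four labelled atoms, C5, C6 and N3, form the ring of the transition state; O9 stands outside it.

Next question: how long is the new contact? The product end of the path has C6-C5 at 1.54 Å at the product end of the path, and the saddle point shows C6-C5 at 2.22 Å at the transition state. The forecast of 2.05 Å for C6-C5 was 0.17 Å too short.

And the bond that is given up? The calculation starts from C5-N3 at 1.49 Å at the reactant end of the path and reaches C5-N3 at 2.05 Å at the transition state. On this distance, the forecast of 1.95 Å for C5-N3 was 0.10 Å too short, which counts as a hit.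

How high is the climb? An energy needs its convention stated: barriers are counted from the minimum at the reactant end of the path; unless something else is named they are given in electronic energy, in the gas phase, at ωB97M-V/def2-TZVP//B3LYP-D3(BJ)/def2-SVP. With that fixed, the shift of the ethyl group costs a 59.1 kcal/mol barrier in electronic energy above the minimum at the reactant end of the path at ωB97M-V/def2-TZVP//B3LYP-D3(BJ)/def2-SVP in the gas phase. The blind forecast of 58.0 kcal/mol for the barrier in electronic energy above the minimum at the reactant end of the path at ωB97M-V/def2-TZVP//B3LYP-D3(BJ)/def2-SVP in the gas phase was 1.1 kcal/mol too low, which counts as a hit.

Lengths alone do not tell how much bonding remains, which calls for bond orders; the charges are IAO charges and the bond orders are of Wiberg's kind, in the IAO basis, at B3LYP-D3(BJ)/def2-SVP. The bridge carries a bond order of 0.36 for C6-C5 at the transition state and a bond order of 0.34 for C5-N3. The two bonds that only change their order stand at a bond order of 1.47 for N3-O9 and a bond order of 1.37 for C6-N3. How far along is each migrating contact? In the computed orders C6-C5 has covered 36% of the way to its product bond order, whereas C5-N3 has covered 64% of the way to its product bond order. Breaking thus runs ahead of forming, although the forecaster had expected the two to be comparably advanced. For the pair, on average the two forming and breaking bonds stand at 50% of their change in bond order. Where on the path, then, does the saddle point lie? Regarding its position, the blind forecast that the transition state would be central holds: this is a central transition state.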